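`CO[C@@H]1[C@@H](C)[C@H:7]2[N:2]=[N:1][C@:4]1(COC(C)=O)[N:5]=[N:3]2`

Let us begin at the two carbons that carry the bridges. C4 has no hydrogen: it holds a methylene arm that ends in the acetate ester group, and its ring neighbour bears a methoxy group. C7 holds one hydrogen, and its ring neighbour bears a methyl group. C4 is bonded to N1 and N5, C7 is bonded to N2 and N3, and a double bond joins N1 to N2 and another joins N3 to N5.

On the board we write the step as `CO[C@@H]1[C@@H](C)[C@H:7]2[N:2]=[N:1][C@:4]1(COC(C)=O)[N:5]=[N:3]2>>CO[C@@H]1[C@@H](C)[CH:7]=[N:2][N:1]=[C:4]1COC(C)=O.[N:3]#[N:5]`.

As drawn, from left to right, this step is a retro-Diels-Alder loss of dinitrogen from the bridged adduct of an azine and an alkene or allene.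

Reading across, we see C4-N5 and N3-C7 break, and N3 and N5 leave as dinitrogen, with N3-N5 rising to a triple bond. In the ring that stays, C4-N1 and C7-N2 each rise to a double bond, and N2-N1 drops to a single bond.

The forecaster reasoned that this extrusion would be strongly downhill, and it guessed a value for the barrier on that ground. The forecaster reasoned that the more substituted C4 would carry developing charge or radical character better than C7. It expected C4-N5 to loosen before N3-C7. It expected a single maximum on the path, with no intermediate and no second stage. The forecaster judged that so exothermic a step should have an early transition state, one that would resemble the reactant.

Now we walk the path from the reactant end. What follows is electronic energy at B3LYP-D3(BJ)/def2-SVP in the gas phase, with each barrier counted from the minimum at the reactant end of the path, wherever nothing else is named. The bond orders are of Wiberg's kind, in the IAO basis and the charges are IAO charges.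

We keep our eyes on C4-N5 and N3-C7. 4% into the stretch of the path in which the bonds change, the electronic energy at B3LYP-D3(BJ)/def2-SVP in the gas phase stands at 2.5 kcal/mol above the minimum at the reactant end of the path; C4-N5 is 1.59 Å long (bond order 0.86), N3-C7 is 1.53 Å long (0.90).

Where does the transition state lie? The transition state is reached at 29% of the stretch of the path in which the bonds change. The blind forecast that the transition state would be early does not hold: judged by how far the bond changes have come at the transition state, 41% on average (under 40% early, over 60% late), the transition state is central; the per cent of the stretch says where it lies on the way, which is another measure.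

How high is that point? We get a 10.9 kcal/mol barrier in electronic energy above the minimum at the reactant end of the path at ωB97M-V/def2-TZVP//B3LYP-D3(BJ)/def2-SVP in the gas phase. The path itself carries an 8.5 kcal/mol barrier in electronic energy above the minimum at the reactant end of the path at B3LYP-D3(BJ)/def2-SVP in the gas phase. The blind forecast of 17.0 kcal/mol for the barrier in electronic energy above the minimum at the reactant end of the path at B3LYP-D3(BJ)/def2-SVP in the gas phase proved 8.5 kcal/mol too high.

Do C4-N5 and N3-C7 change together or one after the other? C4-N5 and N3-C7 are about equally far along at the transition state. C4-N5 is half changed at 33% of the stretch of the path in which the bonds change, and N3-C7 is half changed at 35% of that stretch. As for the sequence, the blind forecast that C4-N5 would change before N3-C7 along the path stays open: the calculation does not settle it.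

On the form of the profile, the forecast that the path would run in one stage holds: the path runs in one stage.

We go back to C4-N5 and N3-C7 once more. 77% into the stretch of the path in which the bonds change, the electronic energy at B3LYP-D3(BJ)/def2-SVP in the gas phase stands at 11.9 kcal/mol below the minimum at the reactant end of the path; C4-N5 is 2.29 Å long (bond order 0.10), N3-C7 is 2.29 Å long (0.10).

The path goes on beyond the point at 77% of that stretch: the energy there is still 22.0 kcal/mol above the minimum at the product end of the path. The step comes out with a reaction energy that comes to -33.9 kcal/mol in electronic energy between the minima at the two ends of the path at B3LYP-D3(BJ)/def2-SVP in the gas phase.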